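On the left of `FC(F)(F)c1cccc(CC[S@H+:2][SiH2-:7])c1>>FC(F)(F)c1cccc(CC[S:2][SiH3:7])c1`, the sulfur S2 carries three partners: a two-carbon chain, the silicon Si7 and the hydrogen H2. The chain is two methylene groups and ends on a benzene ring, which bears a trifluoromethyl group meta to it. As drawn, from left to right, this step is a shift of a hydrogen from sulfur to silicon in the Lewis adduct of a silylene with a single thiol molecule, the second half of the insertion into the S-H bond, computed in the gas phase. The reactant `FC(F)(F)c1cccc(CC[SH+:2][SiH2-:7])c1` is drawn with a formal positive charge on S2 and a formal negative charge on Si7, two charges on neighbouring atoms that cancel over the whole molecule. Beside S2, Si7 carries two hydrogens of its own. S2 is drawn with a defined configuration in the reactant. The product `FC(F)(F)c1cccc(CC[S:2][SiH3:7])c1` is a neutral sulfide, with the chain on S2 and a silyl group on its other side, and neither S2 nor Si7 bears a formal charge. Si7 there carries three hydrogens, one of them the former H2. The new bond is Si7-H2, and the bond that is gone is S2-H2. H2 passes from S2 to Si7. In the product S2 has two partners and no drawn configuration. By reaction energy is meant the difference between the reactant and the product, each at its lowest located minimum; the energies are electronic, in the gas phase; the geometries come from B3LYP-D3(BJ)/def2-SVP and stay the same at both levels. This step's reaction energy reads -42.8 kcal/mol at B3LYP-D3(BJ)/def2-SVP and -44.3 kcal/mol at ωB97M-V/def2-TZVP; that is a shift of -1.5 kcal/mol. Among the 141 steps counted for this class, the same change of level shifts the reaction energy by -1.7 kcal/mol in the median, by -2.5 kcal/mol to -0.9 kcal/mol in eight of ten; this step, one of those counted, lies inside that span. For a further step of this class, the class's rule gives that step's reaction energy at ωB97M-V/def2-TZVP as the one at B3LYP-D3(BJ)/def2-SVP less 1.7 kcal/mol, with a margin of 0.8 kcal/mol, as far as that span reaches from the median; such a margin covers the move from one level to the other and says nothing of the error left at the second. Worked on this step, -42.8 kcal/mol less 1.7 kcal/mol makes -44.5 kcal/mol; the value computed at ωB97M-V/def2-TZVP is -44.3 kcal/mol; the difference, 0.2 kcal/mol, is inside the margin; if the 1.7 kcal/mol is left out, the gap comes to 1.5 kcal/mol.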